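Student: Here is `C[C:2](C)=[CH2:5].[H]/N=[CH:8]\[C:3](C)(O)[OH:4]>>C[C:3](O)=[O:4].[H]/N=[CH:8]\[C:2](C)(C)[CH3:5]`. Which bonds change, and what does its barrier come to when one set of geometries is computed in two ways?

Tutor: The bonds to make are C5-H4 and C2-C8, and the bonds to break are H4-O4 and C8-C3. The steps of its class are taken from two public data sets and computed anew: those in which the same pattern of bonds between the same elements forms, breaks and changes in order.

Now look at the two molecules. The first is isobutene, `[CH2:5]=[C:2](C)C`: C2 carries two methyl groups and a double bond to C5, a methylene end with two hydrogens. The second, `[H]/N=[CH:8]\[C:3](C)(O)[OH:4]`, is a geminal diol. Its carbon C3 has four single bonds: to a methyl group, to a hydroxyl group, to the oxygen O4, which bears H4, and to C8. C8 is an imine carbon: it bears one hydrogen and a double bond to a nitrogen, and that nitrogen bears one hydrogen. Both molecules are neutral, and no atom carries a formal charge as drawn.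

In this one step, H4 passes from O4 to C5, and C8, with its imine unit intact, passes from C3 to C2. C2-C5 drops to a single bond, and C3-O4 rises to a double bond. The methyl groups on C2, and the methyl and hydroxyl groups on C3, stay where they are. At the saddle point the reacting atoms form a ring of six atoms: C2, C5, H4, O4, C3 and C8.

The products are acetic acid, `C[C:3](=[O:4])O`, with its new double bond at C3, and the imine `[H]/N=[CH:8]\[C:2](C)(C)[CH3:5]`, whose C8 now bears a tert-butyl group built on C2.

Geometries from B3LYP-D3(BJ)/def2-SVP; on them electronic energies in the gas phase, barriers from the separated molecules. -8.9 kcal/mol: by so much this step's barrier moves from B3LYP/def2-SVP, 59.5 kcal/mol, to B3LYP-D3(BJ)/def2-SVP, 50.6 kcal/mol. Its class, 68 steps computed alike, has a median of -6.6 kcal/mol for that change, with eight of ten from -8.1 kcal/mol to -5.6 kcal/mol: this step lies under the lower end of that span. A next step of this class computed alike: its barrier at B3LYP/def2-SVP plus the class's median, give or take 1.5 kcal/mol, is what to expect at B3LYP-D3(BJ)/def2-SVP: it held in eight of ten or more of these steps. For this step the sum is 52.9 kcal/mol and the barrier at B3LYP-D3(BJ)/def2-SVP 50.6 kcal/mol: 2.3 kcal/mol apart, outside the allowance; without the median added the miss is 8.9 kcal/mol; this step is itself among the 68 steps counted.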